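`FC(F)(F)[C@@H:1]([CH2:9][CH:8]=[CH2:2])[CH:5]=[CH2:7]>>FC(F)(F)/[CH:1]=[CH:5]\[CH2:7][CH2:2][CH:8]=[CH2:9]`

`CC(C)[C@H:1]([CH2:9][CH:8]=[CH2:2])[CH:5]=[CH2:7]>>CC(C)/[CH:1]=[CH:5]\[CH2:7][CH2:2][CH:8]=[CH2:9]`

One class holds both reactions shown: taken from left to right as drawn, either one is a Cope rearrangement.

The single change between the two reactions is the group on C1: the trifluoromethyl member carries a trifluoromethyl group there, and the isopropyl member carries an isopropyl group. On the left-hand side of each reaction stands one open-chain diene. Its C1 is a saturated carbon bearing the changed group, a hydrogen, the vinyl unit C5 and C7, and the allyl unit C9, C8 and C2. On the right-hand side stands again one open-chain diene, now with a chain of six carbon atoms running C1, C5, C7, C2, C8, C9, and the changed group at the C1 end.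

For both members, the right-hand side has a new single bond, C2-C7, and the bond C9-C1 is gone. C1-C5 rises to a double bond, and so does C8-C9. C2-C8 drops to a single bond, and so does C5-C7.

The changed group is bonded directly to C1 on both sides, and C1 is itself an atom whose bonds change. On the left-hand side C1 is one end of the bond that breaks; on the right-hand side it is one end of the new double bond to C5. C7, one end of the new single bond, is linked to C1 through C5.

The structures of reactants and products were optimised once, at B3LYP-D3(BJ)/def2-SVP, and their harmonic frequencies come from that level too; either member's reaction energy is a difference between the reactant and the product, each at its lowest located minimum: right-hand side less left-hand side; the four reaction energies are computed at B3LYP-D3(BJ)/def2-SVP for the gas phase; lower means more negative or less positive, and a lower member is named only where the two differ by more than 1.0 kcal/mol; in the free energies the temperature is 298.15 K and each molecule is an ideal gas at 1 atm.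

The trifluoromethyl member's reaction energy in electronic energy amounts to 1.6 kcal/mol, the isopropyl member's to -1.4 kcal/mol; the two differ by 3.0 kcal/mol, with the isopropyl member the lower.

In free energy the trifluoromethyl member shows a reaction energy of 1.5 kcal/mol, the isopropyl member one of -3.0 kcal/mol; the difference comes to 4.5 kcal/mol, and the lower value belongs to the isopropyl member.

Run the isopropyl member's reaction forwards and the trifluoromethyl member's backwards, on paper: the energy of that exchange is the isopropyl member's reaction energy less the trifluoromethyl member's.

Between electronic energy and free energy the shifts in reaction energy are -0.1 kcal/mol for the trifluoromethyl member, -1.6 kcal/mol for the isopropyl member; the difference reads -3.0 kcal/mol in electronic energy and -4.5 kcal/mol in free energy and so changes by 1.5 kcal/mol.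

In this class, where 218 pairs of 172 reactions are counted, the median shift of a reaction energy is 0.6 kcal/mol in size, the median change of a difference 0.7 kcal/mol; eight in ten differences change by 1.1 kcal/mol or less; of 157 pairs with a lower member in electronic energy, that member is still the lower in free energy in 135, the other one in none, and the call is too close in 22; this pair was itself counted.

Looking ahead to the next pair of this class, carry the difference in electronic energy over unchanged; eight times out of ten the difference in free energy lies within 1.1 kcal/mol of that; the lower member stays the lower in 135 of 157 pairs that can be ranked; for a single reaction energy the median shift, 0.6 kcal/mol, is not above the 0.7 kcal/mol by which a difference changes; what is measured is the change of the kind of energy, not the error of the harmonic treatment.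

This pair: a change of 1.5 kcal/mol in the difference, outside the 1.1 kcal/mol that covers eight pairs in ten; the ranking is the same both times: the isopropyl member lies lower in electronic energy and in free energy.

How often such an estimate holds was counted on some computed cases of the class; for further cases it may hold less often.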